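`CO[C@@H:1]1[C:2](=O)[CH:4]=[C:8]1O[Si](C)(C)C`

Start with what hangs on the ring. The molecule on the left is a four-membered carbon ring: C1 carries a methoxy group and one hydrogen, C2 is the ring carbonyl, C4 carries one hydrogen, and C8 carries a trimethylsilyloxy group. C4 and C8 share the ring double bond, and C1 is joined to both C2 and C8.

The step as drawn is `CO[C@@H:1]1[C:2](=O)[CH:4]=[C:8]1O[Si](C)(C)C>>CO/[CH:1]=[C:8](/O[Si](C)(C)C)[CH:4]=[C:2]=O`.

Reading across, C2-C1 breaks and the ring is lost. C2-C4 rises to a double bond, C8-C1 rises to a double bond, and C4-C8 drops to a single bond. C2 keeps its oxygen and becomes the middle carbon of a ketene.

The step drawn here, read from left to right, is an electrocyclic ring opening of a cyclobutenone to a vinylketene.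

The forecaster pictured the methoxy group on C1 as a strong donor that should rotate outward during the opening, which is a donor's usual preference but is mistaken here: in the step as drawn, the methoxy group rotates inward and ends cis to C4. It reasoned that the silyloxy group on C8 would help both the transition state and the open product through conjugation. Both groups were expected to pull the barrier below that of an unsubstituted cyclobutenone. For the overall energy, the forecaster judged that the gain from opening the ring would be nearly cancelled by the weak ketene pi bond. It expected donor conjugation in the open product to shift this balance slightly, which would leave an essentially thermoneutral step, marginally uphill in electronic energy.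

How high is the climb, then? Unless something else is named, an energy here is an electronic energy at ωB97M-V/def2-TZVP on geometries from B3LYP-D3(BJ)/def2-SVP in the gas phase, and a barrier is counted from the reactant at its lowest located minimum. The calculation finds a barrier of 38.7 kcal/mol in electronic energy above the reactant at its lowest located minimum at ωB97M-V/def2-TZVP//B3LYP-D3(BJ)/def2-SVP in the gas phase. On the height of this saddle point, the blind forecast of 25.0 kcal/mol for the barrier in electronic energy above the reactant at its lowest located minimum at ωB97M-V/def2-TZVP//B3LYP-D3(BJ)/def2-SVP in the gas phase was 13.7 kcal/mol too low.

That figure is only the first of several for the same saddle point. Zero-point energy is the vibrational energy a molecule keeps even at absolute zero. With that term in, the step has a barrier of 36.6 kcal/mol in electronic energy with zero-point energy above the reactant at its lowest located minimum at ωB97M-V/def2-TZVP//B3LYP-D3(BJ)/def2-SVP in the gas phase. Next in line stands a barrier of 36.8 kcal/mol in enthalpy above the reactant at its lowest located minimum at ωB97M-V/def2-TZVP//B3LYP-D3(BJ)/def2-SVP in the gas phase. The figure a chemist plans a reaction around comes after that, a barrier of 35.7 kcal/mol in free energy (harmonic, 1 atm) above the reactant at its lowest located minimum at ωB97M-V/def2-TZVP//B3LYP-D3(BJ)/def2-SVP in the gas phase. Seen as a correction, going from electronic energy to free energy (harmonic, 1 atm) at B3LYP-D3(BJ)/def2-SVP in the gas phase lowers the barrier, counted from the reactant at its lowest located minimum, by 3.0 kcal/mol. Handling the low modes another way gives a barrier of 36.2 kcal/mol in free energy (low modes after Grimme, 1 atm) above the reactant at its lowest located minimum at ωB97M-V/def2-TZVP//B3LYP-D3(BJ)/def2-SVP in the gas phase. Changing the standard state brings a barrier of 35.7 kcal/mol in free energy (harmonic, 1 M) above the reactant at its lowest located minimum at ωB97M-V/def2-TZVP//B3LYP-D3(BJ)/def2-SVP in the gas phase and a barrier of 36.2 kcal/mol in free energy (low modes after Grimme, 1 M) above the reactant at its lowest located minimum at ωB97M-V/def2-TZVP//B3LYP-D3(BJ)/def2-SVP in the gas phase.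

Where does the step lead? The path ends with a reaction energy of 4.0 kcal/mol in electronic energy between the minima at the two ends of the path at ωB97M-V/def2-TZVP//B3LYP-D3(BJ)/def2-SVP in the gas phase. Its ends also show a reaction energy of 0.7 kcal/mol in electronic energy between the minima at the two ends of the path at B3LYP-D3(BJ)/def2-SVP in the gas phase. The step has a reaction energy of 5.5 kcal/mol in electronic energy between the separate, relaxed molecules of the two sides at ωB97M-V/def2-TZVP//B3LYP-D3(BJ)/def2-SVP in the gas phase. The blind forecast of 2.0 kcal/mol for the reaction energy in electronic energy between the separate, relaxed molecules of the two sides at ωB97M-V/def2-TZVP//B3LYP-D3(BJ)/def2-SVP in the gas phase was 3.5 kcal/mol too low.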